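As drawn, the reaction `COC(OC)[C@:3](C)([CH2:4][CH:1]=[CH2:6])[CH:5]=[CH2:2]>>COC(OC)/[C:3](C)=[CH:5]/[CH2:2][CH2:6][CH:1]=[CH2:4]` places a dimethoxymethyl group and a methyl group on C3, the carbon that also carries both unsaturated arms of the reactant. The step drawn here, read from left to right, is a Cope rearrangement. C3 holds four different groups, bears no hydrogen and is a stereocentre in the reactant. One arm is a vinyl group: C5, bearing one hydrogen, is bonded directly to C3, and C5-C2 is a double bond that ends in the methylene C2. The other arm is an allyl group: the methylene C4 is bonded to C3 and to C1, and C6-C1 is a double bond that ends in the methylene C6. The six atoms C1 to C6 are the reacting atoms; the two methoxy groups, the carbon that carries them and the methyl group lie outside this set. At the saddle point the reacting atoms form a ring of six atoms, a boat. C6-C2 forms, a new bond between the two methylene ends, and C4-C3 breaks. C3-C5 rises to a double bond, and C5-C2 drops to a single bond. C1-C4 rises to a double bond, and C6-C1 drops to a single bond. In the product C3 is an alkene carbon bearing the dimethoxymethyl group and the methyl group, C5 keeps its one hydrogen, C2 and C6 are neighbouring methylenes in an open chain, and C4 is the terminal methylene of a new vinyl end. Gas phase, electronic energies, barriers from the reactant at its lowest located minimum; the geometries come from B3LYP-D3(BJ)/def2-SVP. The barrier of this step: 41.1 kcal/mol at B3LYP/def2-SVP; 38.4 kcal/mol at B3LYP-D3(BJ)/def2-SVP; the move, -2.7 kcal/mol. The class's own record, 506 steps computed alike: a median move of -2.6 kcal/mol, eight of ten from -5.0 kcal/mol to -1.6 kcal/mol: this step lies inside that span. Add the class's median to a barrier at B3LYP/def2-SVP: in eight of ten or more of these steps the sum lay within 2.4 kcal/mol of the barrier at B3LYP-D3(BJ)/def2-SVP; on a next step of the class allow for as much. Tried on this step: 38.5 kcal/mol expected, 38.4 kcal/mol found at B3LYP-D3(BJ)/def2-SVP: off by 0.1 kcal/mol, inside the allowance.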